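`C/[C:3](=[CH:2]/[CH:5]=[N:7]/C1CC1)[O:8][SiH:4](C)C`

Look at what sits around the reacting atoms, and start at silicon: Si4 carries one hydrogen and two methyl groups, and its remaining bond goes to O8. O8 stands on C3, which also bears a methyl group, and N7 at the other end of the chain carries a cyclopropyl group. Here is the reaction as drawn: `C/[C:3](=[CH:2]/[CH:5]=[N:7]/C1CC1)[O:8][SiH:4](C)C>>C[C:3](/[CH:2]=[CH:5]\[N:7](C1CC1)[SiH:4](C)C)=[O:8]`. The step drawn here, read from left to right, is a 1,5-shift of a silyl group from oxygen to nitrogen.

What do you have on the left? An open chain: C3 is doubly bonded to C2, C5 is doubly bonded to N7, and a single bond joins C2 to C5. And on the right? A ketone at C3, with O8 now free of silicon, and an amine nitrogen at N7 that holds the cyclopropyl group, the silyl group and C5. Which bonds are new, and which are gone? N7-Si4 is the new bond, and O8-Si4 is lost. Within the chain, C3-O8 rises to a double bond, C2-C3 drops to a single bond, C5-C2 rises to a double bond, and N7-C5 drops to a single bond. Where do the ends of the new double bond point in the drawing? You will find C3 and N7 on the same side of C5-C2.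

The geometries come from B3LYP-D3(BJ)/def2-SVP and stay the same at both levels; each reaction energy is taken between the reactant and the product, each at its lowest located minimum; all energies are electronic energies in the gas phase. At B3LYP-D3(BJ)/def2-SVP this step's reaction energy is 0.0 kcal/mol; at B3LYP-D3(BJ)/def2-TZVP it is 1.3 kcal/mol; the shift is +1.3 kcal/mol. In this class, with 38 steps counted, the median shift is +1.5 kcal/mol and eight of ten fall between +1.1 kcal/mol and +2.2 kcal/mol; not among those counted, this step lies inside that span. For a further step of this class, add 1.5 kcal/mol to its reaction energy at B3LYP-D3(BJ)/def2-SVP to estimate the one at B3LYP-D3(BJ)/def2-TZVP, allowing 0.7 kcal/mol, that span's farthest reach from its median; the margin tells how well the one level can stand in for the other in this class, not how accurate either is. On this step: 0.0 kcal/mol plus 1.5 kcal/mol gives 1.5 kcal/mol, where B3LYP-D3(BJ)/def2-TZVP gives 1.3 kcal/mol; the two values lie 0.2 kcal/mol apart, inside the margin; if the 1.5 kcal/mol is left out, the gap comes to 1.3 kcal/mol.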